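Which bonds change in the step `C[B@@H-:5](c1ccoc1)[N+:1](C)=[CH2:3]>>C[B:5](c1ccoc1)[N:1](C)[CH3:3]`, and what barrier does the calculation give for it? As drawn, from left to right, this step is a hydride shift from boron to carbon in the Lewis adduct of a borane and an imine. The step starts from the Lewis adduct of the borane and the imine, and the B-N bond stays; the saddle point and the path are computed here for that adduct alone, in the gas phase.

The bond H5-C3 has to be made and the bond B5-H5 has to be broken, and C3-N1 drops to a single bond. H5 is the hydrogen on boron, and C3 is the methylene end of the double bond to nitrogen. In the reactant, B5 has four neighbours: H5, N1, a methyl group and a furan ring. It carries the formal negative charge. N1 has three neighbours, namely B5, C3 and a methyl group, and it carries the formal positive charge. C3 bears two hydrogens. The five-membered furan ring holds one oxygen and four carbons, and it is joined to B5 through a ring carbon that is not next to the oxygen. The atoms H5, B5, N1 and C3 form an unbroken chain in the reactant, with H5 and C3 at its two ends. In the product, C3 bears three hydrogens, the former H5 among them, and is a second methyl group on N1. B5 has three neighbours, and both formal charges are gone.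

On geometries from B3LYP-D3(BJ)/def2-SVP throughout: electronic energies in the gas phase, with barriers from the reactant at its lowest located minimum. -0.7 kcal/mol: by so much this step's barrier moves from M06-2X/def2-TZVP, 30.2 kcal/mol, to ωB97M-V/def2-TZVP, 29.5 kcal/mol. Among the 108 steps of its class computed alike the median move is -0.5 kcal/mol; between -0.9 kcal/mol and +0.3 kcal/mol lie eight of ten: this step lies inside that span. In the median the class hardly moves, by -0.5 kcal/mol: what matters is the allowance; take what M06-2X/def2-TZVP gives for the barrier of a next step computed alike, add the class's median, and the result estimates the ωB97M-V/def2-TZVP barrier within an allowance of 0.8 kcal/mol: in eight of ten cases or more a counted step stayed within the allowance. Before anything is added, this step's two barriers stand 0.7 kcal/mol apart; once the median is added the distance is 0.2 kcal/mol (the sum: 29.7 kcal/mol): within the allowance. This step does not belong to the 108 steps counted.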